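Let us take this one slowly, and you follow the atoms with me. The first partner is `CN(C)C(=O)[CH:6]=[N+:9]=[N-:2]`. Look at what sits on C6: a hydrogen, the carbonyl carbon of a dimethylamide group, and N9, which carries the formal positive charge. N2 is the terminal nitrogen and carries the formal negative charge. The second partner is `C[C:4]([N+](=O)[O-])=[CH2:3]`. Here C3 is a plain methylene end, while C4 bears a methyl group and a nitro group.

Now the product, `CN(C)C(=O)[C@@H:6]1[N:9]=[N:2][CH2:3][C@:4]1(C)[N+](=O)[O-]`. What has happened? Two new bonds are drawn: C6-C4 forms and N2-C3 forms. That joins C6, N9, N2, C3 and C4 in a ring of five atoms. In the drawing C6-N9 drops to a single bond, and C4-C3 drops to a single bond too. C6 and C4 are both stereocentres in the product, and C4 is now bonded to four atoms other than hydrogen.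

So what is open? Where on the path does the transition state lie? How long are the two forming bonds there? How high is the climb? And do the bonds change in one go or in several?

You need two conventions before any number means anything. For the bonds, the bond orders are of Wiberg's kind, in the IAO basis. For the energies, the level is B3LYP-D3(BJ)/def2-SVP in the gas phase and the energies are given in electronic energy, unless something else is named; a barrier is counted from the complex of the two partners.

Start with the shape of the whole path: along the path the bonds change in one stage. At the saddle point the reacting atoms form a ring of five atoms, with the amide carbonyl group in the s-trans arrangement relative to the reacting C6-N9 double bond. Where is that saddle point? As the calculation has it, the transition state lies at 46% of the stretch of the path in which the bonds change, and judged by how far the bond changes have come, the transition state is early.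

Now look into the molecule at that place, at the two gaps that must close. In the computed path, 46% into the stretch of the path in which the bonds change, the electronic energy at B3LYP-D3(BJ)/def2-SVP in the gas phase stands at 20.7 kcal/mol above the complex of the two partners; C6-C4 is 2.27 Å long (bond order 0.32), N2-C3 is 2.08 Å long (0.41).

How does each forming bond go on from there? For the carbon-carbon bond, C6-C4 reaches half of its change at 58% of the stretch of the path in which the bonds change. For the nitrogen-carbon bond, N2-C3 reaches half of its change at 52% of that stretch.

What does the climb cost? The path's own level yields a barrier of 20.7 kcal/mol in electronic energy above the complex of the two partners at B3LYP-D3(BJ)/def2-SVP in the gas phase. A second energy on the same geometries yields a barrier of 23.2 kcal/mol in electronic energy above the complex of the two partners at ωB97M-V/def2-TZVP//B3LYP-D3(BJ)/def2-SVP in the gas phase.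

Finally, go to the product end of the stretch and look at the same two distances once more, and at where the energy stands. There, 99% into the stretch of the path in which the bonds change, the electronic energy at B3LYP-D3(BJ)/def2-SVP in the gas phase stands at 10.8 kcal/mol below the complex of the two partners; C6-C4 is 1.68 Å long (bond order 0.87), N2-C3 is 1.55 Å long (0.95).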